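`O=c1o[cH:6][cH:1][cH:5][cH:4]1.COB(OC)/[CH:3]=[CH:7]/C>>COB(OC)[C@@H:3]1[C@H:4]2C(=O)O[C@H:6]([CH:1]=[CH:5]2)[C@H:7]1C`

`O=c1o[cH:6][cH:1][cH:5][cH:4]1.CS(=O)(=O)/[CH:3]=[CH:7]/C>>CS(=O)(=O)[C@H:3]1[C@@H:4]2C(=O)O[C@@H:6]([CH:1]=[CH:5]2)[C@@H:7]1C`

Read from left to right, both reactions drawn here are of one class: each is a Diels-Alder reaction of a 2-pyrone with an alkene.

What stays the same in both: one partner is the pyrone, a six-membered cyclic ester with one ring oxygen, one carbonyl carbon and four further carbons. C4 sits next to the carbonyl carbon, C6 next to the ring oxygen, and C5 and C1 lie between them, which gives the diene running from C4 to C6. The other partner is an alkene whose two carbons are C3 and C7, and C7 carries a methyl group in both. Two bonds form, C4-C3 and C6-C7, and no bond breaks as drawn. C3-C7 drops to a single bond, C4-C5 and C1-C6 each drop to a single bond, and C5-C1 rises to a double bond.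

The one group that changes is the one on C3. In the dimethoxyboryl member, C3 is bonded to a boron atom carrying two methoxy groups. In the methylsulfonyl member, C3 is bonded to a sulfur atom carrying two oxygens and a methyl group. The group therefore sits directly on a reacting atom, one end of the new bond C4-C3.

Each product is a bridged bicyclic lactone with bridgeheads C4 and C6. Three bridges link them: the carbonyl carbon with the ring oxygen, the double bond C5-C1, and C3-C7, with the group still on C3 and the methyl on C7.

Both kinds of energy rest on the geometries computed at B3LYP-D3(BJ)/def2-SVP, and the harmonic frequencies are computed there too; for either member a barrier is the height above the separated molecules; the barriers are given at B3LYP-D3(BJ)/def2-SVP, in the gas phase, all of them; no lower barrier is named where the two lie within 1.0 kcal/mol; the free energies are for 298.15 K, each molecule taken as an ideal gas at 1 atm; the free energy, unlike the electronic energy, counts that two separate molecules give up free motion to reach one saddle point.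

The dimethoxyboryl member comes to a barrier of 12.7 kcal/mol in electronic energy, the methylsulfonyl member to one of 11.5 kcal/mol, a gap of 1.2 kcal/mol with the methylsulfonyl member as the lower.

For the dimethoxyboryl member the barrier in free energy is 28.6 kcal/mol, for the methylsulfonyl member it is 27.2 kcal/mol: the methylsulfonyl member has the lower barrier, by 1.4 kcal/mol.

Between electronic energy and free energy the two barriers move by +15.9 kcal/mol (the dimethoxyboryl member) and +15.7 kcal/mol (the methylsulfonyl member); the gap, the methylsulfonyl member's barrier less the dimethoxyboryl member's, goes from -1.2 kcal/mol to -1.4 kcal/mol: a move of 0.2 kcal/mol.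

With 183 pairs of 132 reactions of this class counted, a gap moves by 0.4 kcal/mol in the median where a barrier moves by 15.0 kcal/mol (sizes alone), and by 0.7 kcal/mol or less in eight pairs of ten; counted over the 132 pairs whose gap is called in electronic energy: the same order in free energy in 119, the other order in 1, too close to call in 12; the count takes in this pair too.

For a further pair of this class, the estimate of the gap in free energy is the gap in electronic energy, to within 0.7 kcal/mol in eight cases of ten; a single barrier is another matter: its median move, 15.0 kcal/mol, is at least twice the gap's, 0.4 kcal/mol; how true the harmonic treatment is lies outside these numbers.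

Here the gap moves by 0.2 kcal/mol, which is within the allowance of 0.7 kcal/mol; the order of the two holds, with the methylsulfonyl member the lower in electronic energy as in free energy.

How often such an estimate holds was counted on some computed cases of the class; for further cases it may hold less often.

On the same geometries the more reliable ωB97M-V/def2-TZVP gives electronic barriers of 17.1 kcal/mol for the dimethoxyboryl member and 18.8 kcal/mol for the methylsulfonyl member. By those values the dimethoxyboryl member has the lower barrier, the reverse of the order found above. In free energy, by the same corrections as above, they become 33.0 kcal/mol for the dimethoxyboryl member and 34.5 kcal/mol for the methylsulfonyl member, so there the dimethoxyboryl member has the lower barrier, the reverse of the order found above.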